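`C[C:9](=[CH2:7])[CH2:2][S@:4](C)=[N:6]C(=O)c1ccccc1Cl`

C7-N6 has to form and C2-S4 has to break in `C[C:9](=[CH2:7])[CH2:2][S@:4](C)=[N:6]C(=O)c1ccccc1Cl>>C[C:9]([CH2:7][N:6](C(=O)c1ccccc1Cl)[S:4]C)=[CH2:2]`. As drawn, from left to right, this step is a [2,3] rearrangement of an allyl sulfilimine to an N-allyl sulfenamide. The reactant and the product are isomers. In the reactant, S4 carries three substituents: a methyl group, the methylene carbon C2, and N6, to which it is drawn with a double bond. S4 is also a stereocentre, drawn with a defined configuration. N6 bears one further substituent, an ortho-chlorobenzoyl group, attached through its carbonyl carbon, and it carries no hydrogen. The chlorine stands on the ring carbon next to the one that bears the carbonyl group. C2 is bonded to C9, a carbon that carries a methyl group and is joined by a double bond to the terminal methylene carbon C7. The reacting atoms make up an open chain of five, N6, S4, C2, C9 and C7, and the new bond joins the two ends of that chain. In the product, N6 bears C7, S4 and the acyl group. C7-C9 drops to a single bond and C9-C2 rises to a double bond, and C2 becomes the terminal methylene carbon. S4 bears just the methyl group and N6, the sulfur-nitrogen bond is drawn single, and S4 is drawn with no stereocentre. Gas phase, electronic energies, barriers from the reactant at its lowest located minimum; the geometries come from B3LYP-D3(BJ)/def2-SVP. 17.1 kcal/mol at B3LYP/def2-SVP, 12.4 kcal/mol at B3LYP-D3(BJ)/def2-SVP: this step's barrier moves by -4.7 kcal/mol between the two. Eight of ten of the 70 steps of its class computed alike show a move between -3.3 kcal/mol and -0.8 kcal/mol, with a median of -2.0 kcal/mol: this step lies under the lower end of that span. For a next step of this class computed alike, add the class's median to its barrier at B3LYP/def2-SVP and allow 1.3 kcal/mol either way for the barrier at B3LYP-D3(BJ)/def2-SVP: the sum lay that near in eight of ten or more of the steps counted. Left as it stands, this step's 17.1 kcal/mol at B3LYP/def2-SVP lies 4.7 kcal/mol from its barrier at B3LYP-D3(BJ)/def2-SVP; the sum with the median is 15.1 kcal/mol, 2.7 kcal/mol the distance left: outside the allowance. This step is one of the 70 steps counted. This step's barrier is better taken from ωB97M-V/def2-TZVP, which on the same geometries gives 24.6 kcal/mol.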